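To the forecaster, the first thing to catch the eye was the bridge across the six-membered ring. The step as drawn is `CS[C@]1(C)C[C@H:1]2[C:9](=O)[O:5][C@@H:8]1[CH:4]=[CH:3]2>>O=[C:9]=[O:5].CS[C@]1(C)C[CH:1]=[CH:3][CH:4]=[CH:8]1`. The step drawn here, read from left to right, is a retro-Diels-Alder loss of carbon dioxide from the bicyclic adduct of a 2-pyrone and an alkene. The bridge consists of the carbonyl carbon C9 and the ring oxygen O5: C9 is bonded to the bridgehead carbon C1, and O5 to the bridgehead carbon C8. Inside the ring, C3 and C4 share a double bond, with C3 joined to C1 and C4 joined to C8. A methylene carbon links C1 to the quaternary carbon, which bears a methylthio group and a methyl group and stands next to C8. The bonds that break are C1-C9 and C8-O5. On the product side, carbon dioxide has left and the ring is a conjugated diene: O5-C9, C1-C3 and C4-C8 each rise to a double bond, while C3-C4 drops to a single bond.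

The forecaster pictured the bridge detaching from C1 and C8 in a single event. It reasoned that six electrons should move in a cyclic fashion. The forecaster reasoned that both sigma bonds must stretch past their equilibrium lengths before the new pi bonds develop, and it judged that stretching to be the source of the barrier. Two things should ease the climb: the polar carbon-oxygen bond should lengthen easily, and the departing fragment would be linear. The forecaster expected the two breaking bonds to stretch unequally. It reasoned that carboxylate-like character on the leaving carbon dioxide should help C8-O5 to break. It also reasoned that the quaternary carbon next to C8 should stabilise positive character there. The forecaster concluded that C8-O5 should be the more stretched bond and that C1-C9 should lag at a shorter distance. Both distances should lie beyond normal bond lengths yet short of complete separation. The forecaster inferred that the diene pi system should be only partly formed and that the transition state should be central.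

Height is the first question to put to the calculation. Here the level is ωB97X-D/def2-TZVP//B3LYP-D3(BJ)/def2-SVP in the gas phase, energies are told in electronic energy and a barrier is measured from the reactant at its lowest located minimum, save where something else is named. For the passage over the saddle point, the calculation arrives at a barrier that comes to 33.8 kcal/mol above the reactant at its lowest located minimum, in electronic energy at ωB97X-D/def2-TZVP//B3LYP-D3(BJ)/def2-SVP in the gas phase. The blind forecast of 29.0 kcal/mol for the barrier in electronic energy above the reactant at its lowest located minimum at ωB97X-D/def2-TZVP//B3LYP-D3(BJ)/def2-SVP in the gas phase turned out 4.8 kcal/mol too low. The step as a whole comes with a reaction energy of -8.7 kcal/mol between the separate, relaxed molecules of the two sides, in electronic energy at ωB97X-D/def2-TZVP//B3LYP-D3(BJ)/def2-SVP in the gas phase.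

Next come the two breaking bonds, each taken from its start to the saddle point. The carbon-carbon bond of the bridge starts from a C1-C9 distance of 1.53 Å at the reactant end of the path and stands at a C1-C9 distance of 1.73 Å at the transition state. The forecast of 2.15 Å for C1-C9 turned out 0.42 Å too long. Its carbon-oxygen counterpart starts from a C8-O5 distance of 1.46 Å at the reactant end of the path and stands at a C8-O5 distance of 2.23 Å at the transition state. The forecast of 2.25 Å for C8-O5 turned out 0.02 Å too long, which counts as a hit. The motion across the saddle point has a single imaginary frequency of 422i cm-1. Of the stretching of the two breaking bonds in the imaginary mode, C1-C9 makes up 55%, and of the stretching of the two breaking bonds in the imaginary mode, C8-O5 makes up 45%.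

The electronic structure of the saddle point comes after the geometry. The charges are IAO charges and the bond orders are of Wiberg's kind, in the IAO basis, at B3LYP-D3(BJ)/def2-SVP. The bond order of C8-O5 at the transition state, 0.25, is smaller than that of C1-C9, 0.64. The ring carbons show a C1-C3 bond order of 1.22 at the transition state, a C4-C8 bond order of 1.38 and a C3-C4 bond order of 1.49. The departing fragment has an O5-C9 bond order of 1.48. The oxygen of the bridge carries a charge of -0.34 e on O5 at the reactant end of the path and a charge of -0.47 e on O5 at the transition state.

The last question is how far each breaking bond has come on its way to the products. C1-C9 has covered 31% of the way to its product bond order, and C8-O5 has covered 72% of the way to its product bond order. Along the path C8-O5 changes before C1-C9. The step has a synchronicity of 0.60 at the transition state. On average the two breaking bonds stand at 52% of their change in bond order at the transition state. The blind forecast that the transition state would be central holds: the transition state is central.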